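`Cl[C:3]([CH:1]=[C:7]=[O:9])=[O:6].C[C:5](CC(F)F)=[O:10]>>C[C@:5]1(CC(F)F)[O:6][C:3](Cl)=[CH:1][C:7](=[O:9])[O:10]1`

`FC(F)(F)[C:3]([CH:1]=[C:7]=[O:9])=[O:6].C[C:5](CC(F)F)=[O:10]>>C[C@:5]1(CC(F)F)[O:6][C:3](C(F)(F)F)=[CH:1][C:7](=[O:9])[O:10]1`

One class holds both reactions shown: taken from left to right as drawn, either one is a [4+2] cycloaddition of an alpha-oxoketene with a carbonyl compound to a 1,3-dioxin-4-one.

The chloro member and the trifluoromethyl member share their carbonyl compound, `C[C:5](=[O:10])CC(F)F`, in which C5 carries a methyl group and a difluoroethyl group and is doubly bound to O10. On the left-hand side this molecule is paired with an alpha-oxoketene: `Cl[C:3]([CH:1]=[C:7]=[O:9])=[O:6]` in the chloro member, `FC(F)(F)[C:3]([CH:1]=[C:7]=[O:9])=[O:6]` in the trifluoromethyl member. In either oxoketene, C3 is doubly bound to O6 and singly bound to C1, and C1 is doubly bound to C7, the ketene carbon that carries O9. The right-hand side is a single molecule, `C[C@@:5]1(CC(F)F)[O:10][C:7](=[O:9])[CH:1]=[C:3](Cl)[O:6]1` in the chloro member and `C[C@@:5]1(CC(F)F)[O:10][C:7](=[O:9])[CH:1]=[C:3](C(F)(F)F)[O:6]1` in the trifluoromethyl member, with a six-membered ring of C5, O6, C3, C1, C7 and O10. The new bonds in both reactions are O6-C5 and C7-O10. No pair of atoms bonded on the left-hand side ends up unbonded on the right-hand side. O6-C3 drops to a single bond, C1-C7 drops to a single bond, C5-O10 drops to a single bond, and C3-C1 rises to a double bond. The one group that is changed stands on C3: a chlorine atom in the chloro member, a trifluoromethyl group in the trifluoromethyl member. On both sides it sits directly on this atom, whose bonds to O6 and C1 change and which is bonded to O6, an end of the new O6-C5 bond. On the left-hand side C3 belongs to an open chain; on the right-hand side it is a ring atom.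

Only the level changes; the reaction energies stay electronic and in the gas phase; two reaction energies within 1.0 kcal/mol of each other are too close to call; otherwise the more negative one is named as the lower; at neither level is a structure relaxed again: reactants and products stand as optimised at B3LYP-D3(BJ)/def2-SVP; either member's reaction energy is a difference between the separate, relaxed molecules of the two sides: right-hand side less left-hand side.

The chloro member has a reaction energy of -19.4 kcal/mol at B3LYP-D3(BJ)/def2-SVP, the trifluoromethyl member one of -30.3 kcal/mol; the difference comes to 10.9 kcal/mol, and the lower value belongs to the trifluoromethyl member.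

The reaction energies at B3LYP-D3(BJ)/def2-TZVP are -11.6 kcal/mol (the chloro member) and -21.6 kcal/mol (the trifluoromethyl member); the trifluoromethyl member's reaction energy is the lower of the two, by 10.0 kcal/mol.

The trifluoromethyl member's reaction energy less the chloro member's equals the energy of an exchange on paper, in which the trifluoromethyl member's reaction runs forwards and the chloro member's backwards.

Putting B3LYP-D3(BJ)/def2-TZVP in place of B3LYP-D3(BJ)/def2-SVP shifts the chloro member's reaction energy by +7.8 kcal/mol and the trifluoromethyl member's by +8.7 kcal/mol; with its sign, the difference is -10.9 kcal/mol before and -10.0 kcal/mol after the change, 0.9 kcal/mol apart.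

From 468 reactions of this class 824 pairs were formed and counted: 0.5 kcal/mol is the median size of a difference's change, 7.5 kcal/mol that of a reaction energy's shift; in eight pairs out of ten the change is 1.0 kcal/mol or less; 551 pairs can be ranked at B3LYP-D3(BJ)/def2-SVP, and at B3LYP-D3(BJ)/def2-TZVP the ranking is unchanged in 502, reversed in none and lost, as too close, in 49; that count includes this pair.

In the case of one more pair from this class, the difference at B3LYP-D3(BJ)/def2-TZVP can be put equal to the one at B3LYP-D3(BJ)/def2-SVP, a rule that is off by 1.0 kcal/mol or less eight times out of ten; the ranking is kept in 502 of 551 ranked pairs; one reaction energy alone shifts by 7.5 kcal/mol in the median, at least double the 0.5 kcal/mol of a difference; the 1.0 kcal/mol reflects how the differences scatter, not how accurate either level is.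

This pair's own difference changes by 0.9 kcal/mol between the two settings, within the rule's 1.0 kcal/mol; the ranking is the same both times: the trifluoromethyl member lies lower at B3LYP-D3(BJ)/def2-SVP and at B3LYP-D3(BJ)/def2-TZVP.

How often such an estimate holds was counted on some computed cases of the class; for further cases it may hold less often.

On the same geometries the more reliable ωB97M-V/def2-TZVP gives reaction energies of -19.0 kcal/mol for the chloro member and -28.2 kcal/mol for the trifluoromethyl member.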